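In `CO/[CH:2]=[CH:5]/[CH2:8][B:1](OC)OC.FC(F)[CH:3]=[O:9]>>CO[C@H:2]([CH:5]=[CH2:8])[C@H:3](C(F)F)[O:9][B:1](OC)OC`, a methoxy group sits on C2, one end of the carbon-carbon double bond C2-C5. The other end, C5, carries a hydrogen and the methylene carbon C8, and C8 is bonded to the boron atom B1, which bears two methoxy groups of its own. In the other molecule, C3 is the carbonyl carbon, doubly bonded to O9, and its two remaining substituents are a hydrogen and a difluoromethyl group. As drawn, from left to right, this step is an allylboration of an aldehyde. Six atoms take part in the changes: B1, C8, C5 and C2 from the boron compound, C3 and O9 from the aldehyde. The methoxy groups and the difluoromethyl group stay attached where they are drawn, and none of their bonds is among those that change. Two bonds form: C2-C3 joins carbon to carbon, and B1-O9 joins boron to the carbonyl oxygen. One bond breaks: C8-B1 is lost, and boron parts from carbon. Three further bonds change their order as drawn: C2-C5 drops to a single bond, C5-C8 rises to a double bond, and O9-C3 drops to a single bond. At the transition state the reacting atoms form a ring of six atoms, running B1, C8, C5, C2, C3, O9 and back to B1, in the shape of a chair. The product holds a new carbon-carbon bond between two neighbouring stereocentres: C2 now bears a vinyl group made up of C5 and C8, and O9 links C3 to B1, which has three oxygens and no carbon. Geometries from B3LYP-D3(BJ)/def2-SVP; on them electronic energies in the gas phase, barriers from the complex of the two partners. A complex of the two molecules lies 12.0 kcal/mol below them at B3LYP-D3(BJ)/def2-SVP, and the saddle point 1.4 kcal/mol below them: counted from the separated molecules the barrier would be negative, so the barriers here count from the complex. One caution: in a basis of this size each partner borrows the other's basis functions once the two are close, which lowers the complex and the transition state by a few kcal/mol against the separated molecules (basis-set superposition). From B3LYP-D3(BJ)/def2-SVP to B3LYP-D3(BJ)/def2-TZVP this step's barrier goes from 10.6 kcal/mol to 13.9 kcal/mol: by +3.3 kcal/mol. That move has a median of +3.2 kcal/mol in its class (112 steps computed alike) and runs from +2.5 kcal/mol to +3.6 kcal/mol in eight of ten: this step lies inside that span. For a next step of this class computed alike: add the class's median to the barrier at B3LYP-D3(BJ)/def2-SVP and allow for 0.7 kcal/mol: in eight of ten or more of these steps the sum lay that near the barrier at B3LYP-D3(BJ)/def2-TZVP. For this step too the sum came within the allowance: 13.8 kcal/mol, 0.1 kcal/mol from its barrier at B3LYP-D3(BJ)/def2-TZVP; taken as it is, the barrier at B3LYP-D3(BJ)/def2-SVP misses that at B3LYP-D3(BJ)/def2-TZVP by 3.3 kcal/mol; this step is one of the 112 steps counted.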